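Which bonds change, and between which atoms, in the reaction `COc1ccccc1[C:6]([O:4][CH2:9][C:3]#[CH:5])=[CH2:2]>>COc1ccccc1[C:6](=[O:4])[CH2:2][CH:5]=[C:3]=[CH2:9]`, and what barrier does this step have?

The reactant is an ether with two different carbon groups on O4. On one side O4 is bonded to C6, an alkene carbon that also carries the aryl ring, whose methoxy group stands ortho to the point of attachment; C6 is doubly bonded to C2, a methylene end with two hydrogens. On the other side O4 is bonded to C9, a methylene carbon with two hydrogens, and C9 is bonded to C3, an alkyne carbon with no hydrogen; C3 is triply bonded to C5, the alkyne end, which carries one hydrogen. These atoms make up an open chain, C2, C6, O4, C9, C3, C5, whose two ends, C2 and C5, are unbonded in the reactant. The step drawn here, read from left to right, is a propargyl Claisen-type [3,3]-sigmatropic rearrangement to an allene.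

The new bond is C2-C5, which joins the methylene end of the alkene to the alkyne end. The bond lost is O4-C9, the ether link to the propargyl carbon. C6-O4 rises to a double bond, and C2-C6 drops to a single bond. C9-C3 rises to a double bond, and C3-C5 drops from a triple to a double bond. At the saddle point the reacting atoms form a ring of six atoms, C2, C6, O4, C9, C3 and C5. The aryl ring and its methoxy group are drawn unchanged on both sides.

The product is an aryl ketone with an allene at the end of its side chain. C6 now bears O4 as the carbonyl oxygen, the aryl ring and C2. C2 remains a methylene, now lying between C6 and C5. C5 bears one hydrogen, C3 bears none, and C9 is the methylene end of the allene.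

B3LYP-D3(BJ)/def2-SVP for energies, geometries and harmonic frequencies alike, an ideal gas at 298.15 K and 1 atm; in this class one molecule passes through the saddle point, and barriers count from the reactant at its lowest located minimum. The Gibbs free energy of activation is the electronic barrier plus the changes in zero-point energy and thermal enthalpy, plus the entropy term, which is minus the temperature times the change in entropy. This reaction's barrier: 22.6 kcal/mol in electronic energy, 22.5 kcal/mol in free energy; the correction is -0.1 kcal/mol. Four in five of 177 counted reactions of the class show a correction from -1.4 kcal/mol to +0.5 kcal/mol, median -0.6 kcal/mol; here it lies inside that range. What to try on a further reaction of the class: take off 0.6 kcal/mol, allow a margin of 1.1 kcal/mol; at least four cases in five stayed inside that. What the median correction gives here, 22.0 kcal/mol, misses the computed 22.5 kcal/mol by 0.5 kcal/mol: inside the margin.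

How often such an estimate holds was counted on some computed cases of the class; for further cases it may hold less often.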